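`O=[N+]([O-])c1cccc([C:4](CCn2ccnc2)=[O:6])c1.[RuH2:3]<-1<-2(<-[C-]#[O+])<-[P](C)(CC[NH:1]1CC[P]2(C)C)C`

The organic partner is a nitroaryl ketone, with carbonyl carbon C4 and oxygen O6 between the ring and a short chain that ends in a five-membered ring holding two nitrogen atoms, and it is held at a ruthenium hydride complex: `O=[N+]([O-])c1cccc([C:4](CCn2ccnc2)=[O:6])c1.[RuH2:3]<-1<-2(<-[C-]#[O+])<-[P](C)(CC[NH:1]1CC[P]2(C)C)C>>O=[N+]([O-])c1cccc([C@@H:4](CCn2ccnc2)[O-:6])c1.[RuH+:3]<-1<-2(<-[P](C)(C)CC[NH:1]2CC[P]1(C)C)<-[C-]#[O+]`. In kind, the step is a hydride transfer from ruthenium to a carbonyl carbon, which gives an ion pair. The two molecules make up a single complex at the start. The neural network potential OrbMol v2 yielded coordinates and energies. The ligands of Ru3 at the start include carbon monoxide and an amine pincer with two dimethylphosphino arms. This is one step of the cycle, from a complex treated as already formed. Ru3 also carries a second hydride besides H3, and N1, the amine nitrogen of the pincer, carries H1. As the drawing has it, C4-H3 forms, and Ru3-H3 breaks.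

The forecaster had the drawing, the kind of step, the method and a note on the starting form, but no number. The forecaster reasoned that H3, placed across the metal from the other hydride, was unusually ready to leave, with the electron-rich dimethylphosphino arms adding to the push and carbon monoxide only partly offsetting it. It expected H1 to hold O6 at the start, fixing the carbonyl for attack and increasingly stabilising the charge building on O6. It judged the ketone a good acceptor, with the nitro group drawing electron density from C4, and it treated the tail as mostly a bystander. On these grounds it expected a low barrier. It reasoned that charge separation was costly in the gas phase, but that the contact between the ions and the strong hydrogen bond from H1 to O6 recovered much of that cost, and it expected a slightly uphill step. It further judged the top somewhat early to central, with the bond from Ru3 to H3 moderately stretched and H3 still well away from C4.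

The calculation then gives its own account. OrbMol v2 was fitted to ωB97M-V/def2-TZVPD, and a small network taught at this level on like steps corrected the electronic energies. Electronic energies contain no zero-point energy, and a hydrogen moves in this step. The zero is the first minimum, with gas-phase electronic energy. The step has a climb of 1.7 kcal/mol to the saddle point. The barrier counts from one arrangement and conformer of the partners, and a lower one is not ruled out. On the barrier the forecaster said 7.0 kcal/mol, which is 5.3 kcal/mol too high. The end lies 5.6 kcal/mol below the start. The forecast of 2.0 kcal/mol for the end minus the start came out 7.6 kcal/mol too high. The reverse direction has a barrier of 7.3 kcal/mol for the way back. One barrier of the step, forward or back, lies near the error of the method.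

The geometry around the moving hydrogen comes next. C4-H3 stands at 1.74 Å at the top, and the guess of 1.62 Å for C4-H3 at the transition state proved 0.12 Å too short. Ru3-H3 is 1.75 Å at the top, and on Ru3-H3 in the transition structure the forecaster gave 1.82 Å, which is 0.07 Å too long. The angle Ru3-H3-C4 measures 147° at the top. O6···H1 is 1.83 Å at the top, and the angle N1-H1-O6 is 161° at the top. N1-H1 is 1.03 Å at the top, and at the top O6-C4 reads 1.24 Å. Ru3-N1 is 2.19 Å at the top. H1 stays on N1, and at the end it holds O6 in an ion pair, and its own move was not followed. At the end H3 still bridges to Ru3, although the drawing gives no bond. No bond lengths are given for the start and the end, as too few were checked.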